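The question is how high the barrier of the step `[CH:4]#[N+:3][NH-:5].COC(OC)[C:9]#[CH:7]>>COC(OC)[c:9]1[cH:4][n:3][nH:5][cH:7]1` stands and what its transition state looks like.

On seeing the structures, the forecaster reasoned that the left-hand molecule would be highly reactive and that the step should be strongly exothermic, with two pi bonds traded for two sigma bonds. The step drawn here, read from left to right, is a 1,3-dipolar cycloaddition of a nitrile imine to an alkyne. Partner A is `[CH:4]#[N+:3][NH-:5]`, which bears N3, C4 and N5, and partner B is `[CH:7]#[C:9]C(OC)OC`, which bears C7 and C9.

The drawing gives the connections. In partner A, N3 sits between C4 and N5, C4 is joined to N3 by a triple bond, and the formal charges are plus on N3 and minus on N5. In partner B, C9 and C7 share a triple bond, C9 carries the dimethoxymethyl group and C7 carries a hydrogen. The new bonds are C4-C9 and N5-C7. The product is a five-membered ring with the dimethoxymethyl group on C9.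

The forecaster inferred from the strong exothermicity that the saddle point should lie early. Both forming bonds would still be long there. The forecaster judged the dimethoxymethyl group to be a weak inductive acceptor. That group should slightly lower the empty orbital of the alkyne and should help the filled orbital of partner A to engage it. Help of that kind would keep the barrier down. The forecaster argued that joining C4 to the substituted carbon C9 would cost somewhat more than the opposite orientation. Its figure for the barrier would weigh these two effects against each other.

The forecaster thought that the softer carbon end C4 would interact more strongly with the pi system of the alkyne. It reasoned that the harder nitrogen end N5 would engage less readily. C4-C9 should therefore be the shorter bond at the saddle point, and N5-C7 should be the longer one. Both should be long enough to mark an early saddle point.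

Now to the energies. Here the level is ωB97M-V/def2-TZVP//B3LYP-D3(BJ)/def2-SVP in the gas phase, energies are told in electronic energy and a barrier is measured from the separated molecules, save where something else is named. The whole step comes to a -114.2 kcal/mol reaction energy at ωB97M-V/def2-TZVP//B3LYP-D3(BJ)/def2-SVP in the gas phase, in electronic energy, between the separate, relaxed molecules of the two sides. One computed figure for the climb is a barrier of 3.6 kcal/mol at B3LYP-D3(BJ)/def2-SVP in the gas phase, in electronic energy, above the separated molecules. The other computed figure is a barrier of 6.6 kcal/mol at ωB97M-V/def2-TZVP//B3LYP-D3(BJ)/def2-SVP in the gas phase, in electronic energy, above the separated molecules. The blind forecast of 12.5 kcal/mol for the barrier in electronic energy above the separated molecules at ωB97M-V/def2-TZVP//B3LYP-D3(BJ)/def2-SVP in the gas phase lies 5.9 kcal/mol over the calculated value.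

Two pairings of frontier orbitals are open to the partners. The gap from the HOMO of partner B to the LUMO of partner A at B3LYP-D3(BJ)/def2-SVP, 6.8 eV, is smaller than the gap from the HOMO of partner A to the LUMO of partner B at B3LYP-D3(BJ)/def2-SVP, 7.2 eV. Each partner pays for its new shape at the saddle point. The electronic distortion energy of partner B at B3LYP-D3(BJ)/def2-SVP in the gas phase, 5.3 kcal/mol, is smaller than that of partner A, 9.7 kcal/mol. Against that stands an electronic interaction energy of -11.3 kcal/mol between the two distorted partners at the transition state at B3LYP-D3(BJ)/def2-SVP in the gas phase.

The saddle point itself has a single imaginary frequency of 362i cm-1. The path has a single stage. C4-C9 makes up 68% of the stretching of the two forming bonds in the imaginary mode, while N5-C7 makes up 32% of the stretching of the two forming bonds in the imaginary mode.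

The geometry comes next, one forming bond at a time. The optimised structure has C4-C9 at 2.30 Å at the transition state. The forecast of 2.28 Å for C4-C9 is 0.02 Å shorter than the calculated value and counts as a hit. The other forming bond stands at N5-C7 at 2.45 Å. The forecast of 2.40 Å for N5-C7 is 0.05 Å shorter than the calculated value and counts as a hit. The path ends with C4-C9 at 1.42 Å at the product end of the path and N5-C7 at 1.36 Å.

The electrons come last. By bond order is meant the Wiberg bond order in the IAO basis, by charge the IAO charge, at B3LYP-D3(BJ)/def2-SVP. The terminal atoms of partner A start with -0.22 e on C4 at the reactant end of the path and -0.43 e on N5. At the saddle point they carry -0.13 e on C4 at the transition state and -0.36 e on N5. The forming bonds there have a bond order of 0.22 for C4-C9 and a bond order of 0.20 for N5-C7. The bonds already present in the partners stand at a bond order of 1.50 for N3-N5, a bond order of 2.14 for C4-N3 and a bond order of 2.64 for C9-C7. C4-C9 has covered 17% of the way to its product bond order, and N5-C7 has covered 15% of the way to its product bond order. The two forming bonds have made 16% of their change in bond order on average. As to the look of the transition state, the blind forecast that the transition state would be early holds: the saddle point is early.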